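`[C-:5]#[O+:9].N[C:1](=O)[N:8]=C=O`

At C1 of `N[C:1](=O)[N:8]=C=O` sit an amino group and a carbonyl oxygen, and C1 is also bonded to N8, the nitrogen of an isocyanate group, where N8 is double-bonded to the isocyanate carbon. The partner `[C-:5]#[O+:9]` is carbon monoxide: C5 is joined to O9 by a triple bond, and as drawn C5 bears a formal negative charge and O9 a formal positive one. The whole reaction as drawn is `[C-:5]#[O+:9].N[C:1](=O)[N:8]=C=O>>N[C:1](=O)[C:5](=[O:9])[N:8]=C=O`. This step is classed by the bonds that change in it: a carbon-carbon bond forms, a carbon-nitrogen bond forms, a carbon-nitrogen bond breaks and a carbon-oxygen triple bond becomes a double bond; the other members are steps that start from two molecules, taken from a public data set and computed anew, that share this pattern. The class takes in which changing bonds share an atom and leaves out all else in a structure; in size the members go up to 10 non-hydrogen atoms. Two molecules become one, and no atom is lost. C1-N8 breaks. C5-C1 forms and C5-N8 forms, so C5 comes to stand between the former neighbours C1 and N8. C5-O9 drops to a double bond. At the saddle point C1, C5 and N8 form a three-membered ring, with O9 outside it. New in `N[C:1](=O)[C:5](=[O:9])[N:8]=C=O` is the carbonyl group at C5: C5 now bears O9, C1 and N8, and the formal charges on C5 and O9 are gone. C1 and C5 are now two carbonyl carbons side by side, and N8 now bears C5 and the isocyanate carbon. Both barriers are electronic energies in the gas phase, counted from the separated molecules, on geometries from B3LYP-D3(BJ)/def2-SVP. From M06-2X/def2-TZVP to ωB97M-V/def2-TZVP this step's barrier goes from 59.5 kcal/mol to 59.3 kcal/mol: by -0.2 kcal/mol. In its class, 68 steps computed alike, the same change comes to +0.5 kcal/mol in the median and to between -0.4 kcal/mol and +1.3 kcal/mol in eight of ten: this step lies inside that span. A small median move, +0.5 kcal/mol: the allowance is what to mind; the barrier at ωB97M-V/def2-TZVP of a next step computed alike is estimated by its barrier at M06-2X/def2-TZVP with the class's median added, give or take 0.9 kcal/mol: eight of ten or more of the counted steps lay inside. Taken as it is, this step's barrier at M06-2X/def2-TZVP misses the one at ωB97M-V/def2-TZVP by 0.2 kcal/mol; with the median added the sum reads 60.0 kcal/mol and misses by 0.7 kcal/mol: within the allowance; here the barrier at M06-2X/def2-TZVP taken as it is lies nearer than the sum. The 68 steps counted include this step.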